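What does the step `[C@H:3]1(O[C@@H]([C@@H](F)[C@H:4]1O)CSCC[C@@H](C(=O)O)N)[O:9][C:5](=[O:2])C>>[OH:2][C:5](=[O:9])C.F[C@H]1[C:4](O)=[CH:3]O[C@@H]1CSCC[C@H](N)C(=O)O` cost, and how long are the changing bonds at its transition state?

Good question. Let us take it through the eyes of a forecaster who sees only the structures. The forecaster reasoned that the ring oxygen beside C3 would weaken O9-C3 by stabilising developing positive charge. It pictured a positively charged ring paired with acetate at the saddle point. It judged that the hydroxyl group on C4 and the nearby fluorine would offset part of that help.

The forecaster thought the stereochemistry mattered more. It mistakenly reasoned that the acetate and H4 lay on opposite faces of the ring, when in fact they are drawn on the same face. From that mistaken premise it concluded that O2 could not comfortably reach H4 on one face. The acetate was expected to detach largely and slide around the ring edge to the other face. In the gas phase the tight ion pair would have nothing to stabilise its separated charges. The forecaster concluded that this would raise the barrier above a favourable case with both groups on one face.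

For the hydrogen, the forecaster argued that the detached acetate would be a strong base and H4 quite acidic beside a cationic C3. It expected proton transfer to be somewhat early relative to the heavy-atom cleavage. H4 should lie nearer to C4 than to O2.

Now let us set the forecast aside and look at the drawing. In kind, the step is a loss of acetic acid from an acetate. O2-H4 forms, and O9-C3 and C4-H4 break. C5-O2 becomes a single bond and C5-O9 turns into a double bond. C3-C4 rises to a double bond in the ring. The ring of the reactant has five atoms, one of them oxygen. The side chain, with its sulfur atom and its amino acid end, is drawn unchanged on both sides.

Next comes the energy. Gas-phase electronic energy is meant, counted from the reactant-side minimum. Both energies and geometries are those of a neural network potential named OrbMol v2. The potential mimics ωB97M-V/def2-TZVPD. Every electronic energy holds a correction from a small network taught on similar steps at the potential's target DFT level. For this step the calculation arrives at a barrier that comes to 40.2 kcal/mol. The blind forecast of 52.0 kcal/mol for the barrier lay 11.8 kcal/mol too high. Beside it stands a reaction energy that comes to 7.3 kcal/mol, from start to end of the path, with the products together as one complex. A single initial conformer underlies the barrier.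

Then come the bonds, one at a time. The bond to the leaving oxygen appears as O9-C3 at 1.43 Å at the path's reactant end and O9-C3 at 2.41 Å in the transition state. Wiberg bond orders stem from GFN2-xTB. Around C5 stand C5-O2 with a bond order of 1.42 at the transition state and C5-O9 with a bond order of 1.48. At C3 sit C3-C4 with a bond order of 1.23 and O9-C3 with a bond order of 0.09. H4 itself shows O2-H4 with a bond order of 0.29 and C4-H4 with a bond order of 0.54.

That brings us to the two lengths around H4. On the oxygen side, the optimised structures have O2-H4 of length 0.99 Å at the path's product end and O2-H4 at 1.42 Å at the saddle point. The forecast of 1.38 Å for O2-H4 lay 0.04 Å too short. On the carbon side, the computation returns C4-H4 of length 1.09 Å at the path's start and C4-H4 at 1.24 Å in the transition structure. The forecast of 1.28 Å for C4-H4 turned out 0.04 Å too long. Zero-point energy is not part of the electronic energies, and a hydrogen moves in this step. The drawing leaves out a hydrogen bond from a hydroxyl hydrogen to O9, present at the saddle point and at the end. A hydrogen bond that is not drawn joins the former H4 to a hydroxyl oxygen at the end.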